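Start with the bonds, and read them off the drawing: `c1coc([C:2](CCC/[CH:8]=[CH:5]/[CH:4]=[CH2:1])=[CH2:6])c1>>c1coc([C@@:2]23CCC[C@@H:8]2[CH:5]=[CH:4][CH2:1][CH2:6]3)c1`. What has to be made? C1-C6 and C8-C2, two new bonds. What has to be broken? As drawn, no bond breaks outright. What becomes of the double bonds, then? C1-C4 drops to a single bond, C5-C8 drops to a single bond, C6-C2 drops to a single bond, and C4-C5 rises to a double bond. Now look at the rest of the molecule. A chain of three methylene groups links C2 to C8, and C2 carries the furan ring. In the product you count a six-membered ring and a five-membered ring, and both contain C2 and C8. As drawn, from left to right, this step is an intramolecular Diels-Alder reaction.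

The saddle point and the minima on both sides were optimised at B3LYP-D3(BJ)/def2-SVP in the gas phase, and the ring fusion at that saddle point is cis. Every other level you meet today is a single point on those same geometries. What is open? How high is the barrier at each level, and how far does each number stand from the one at the geometry's own level?

Unless something else is named, an energy here is an electronic energy at B3LYP-D3(BJ)/def2-SVP in the gas phase, and a barrier is counted from the reactant at its lowest located minimum. Your reference number is a barrier of 22.9 kcal/mol in electronic energy above the reactant at its lowest located minimum at B3LYP-D3(BJ)/def2-SVP in the gas phase. Next on the same geometries you meet a barrier of 27.2 kcal/mol in electronic energy above the reactant at its lowest located minimum at B3LYP/def2-SVP//B3LYP-D3(BJ)/def2-SVP in the gas phase. Change the basis set and you read a barrier of 22.8 kcal/mol in electronic energy above the reactant at its lowest located minimum at B3LYP-D3(BJ)/6-31G(d)//B3LYP-D3(BJ)/def2-SVP in the gas phase. Another functional brings a barrier of 20.4 kcal/mol in electronic energy above the reactant at its lowest located minimum at PBE0-D3(BJ)/def2-SVP//B3LYP-D3(BJ)/def2-SVP in the gas phase. That functional with another basis set brings a barrier of 22.5 kcal/mol in electronic energy above the reactant at its lowest located minimum at PBE0-D3(BJ)/def2-TZVP//B3LYP-D3(BJ)/def2-SVP in the gas phase. The last level, with its own functional and basis set, brings a barrier of 28.8 kcal/mol in electronic energy above the reactant at its lowest located minimum at ωB97M-V/def2-TZVP//B3LYP-D3(BJ)/def2-SVP in the gas phase.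

What about the two ends of the step? Your reference here is a -29.7 kcal/mol reaction energy in electronic energy between the separate, relaxed molecules of the two sides at B3LYP-D3(BJ)/def2-SVP in the gas phase. Take the levels in the same order, and you find a -26.2 kcal/mol reaction energy in electronic energy between the separate, relaxed molecules of the two sides at B3LYP/def2-SVP//B3LYP-D3(BJ)/def2-SVP in the gas phase. Then comes a -29.5 kcal/mol reaction energy in electronic energy between the separate, relaxed molecules of the two sides at B3LYP-D3(BJ)/6-31G(d)//B3LYP-D3(BJ)/def2-SVP in the gas phase. After that you have a -40.7 kcal/mol reaction energy in electronic energy between the separate, relaxed molecules of the two sides at PBE0-D3(BJ)/def2-SVP//B3LYP-D3(BJ)/def2-SVP in the gas phase. The next entry is a -36.0 kcal/mol reaction energy in electronic energy between the separate, relaxed molecules of the two sides at PBE0-D3(BJ)/def2-TZVP//B3LYP-D3(BJ)/def2-SVP in the gas phase. The series closes with a -35.3 kcal/mol reaction energy in electronic energy between the separate, relaxed molecules of the two sides at ωB97M-V/def2-TZVP//B3LYP-D3(BJ)/def2-SVP in the gas phase.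

Back to the barrier: how far does each level stand from the reference? Take them once more in order. In electronic energy in the gas phase, the change from B3LYP-D3(BJ)/def2-SVP to B3LYP/def2-SVP//B3LYP-D3(BJ)/def2-SVP raises the barrier, counted from the reactant at its lowest located minimum, by 4.4 kcal/mol. For the swap of basis set, in electronic energy in the gas phase, the change from B3LYP-D3(BJ)/def2-SVP to B3LYP-D3(BJ)/6-31G(d)//B3LYP-D3(BJ)/def2-SVP moves the barrier, counted from the reactant at its lowest located minimum, by 0.1 kcal/mol, which counts as about the same. Turning to the second functional, in electronic energy in the gas phase, the change from B3LYP-D3(BJ)/def2-SVP to PBE0-D3(BJ)/def2-SVP//B3LYP-D3(BJ)/def2-SVP lowers the barrier, counted from the reactant at its lowest located minimum, by 2.5 kcal/mol. With its other basis set, in electronic energy in the gas phase, the change from B3LYP-D3(BJ)/def2-SVP to PBE0-D3(BJ)/def2-TZVP//B3LYP-D3(BJ)/def2-SVP moves the barrier, counted from the reactant at its lowest located minimum, by 0.4 kcal/mol, which counts as about the same. Finally, in electronic energy in the gas phase, the change from B3LYP-D3(BJ)/def2-SVP to ωB97M-V/def2-TZVP//B3LYP-D3(BJ)/def2-SVP raises the barrier, counted from the reactant at its lowest located minimum, by 5.9 kcal/mol.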